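How do I work through this step from the structures alone: `c1(OC)c(Cl)cc(NC(=O)c2ccc(-c3cnc(nc3)N3CCN(CCC3)C)[c:7]c2OC[CH:5]=[CH2:1])cc1>>c1(-c2[c:7]3c(c(cc2)C(=O)Nc2cc(Cl)c(cc2)OC)OC[CH:5][CH2:1]3)cnc(nc1)N1CCCN(CC1)C`?

Begin with what is drawn. C7 is the radical carbon of the benzene ring that carries the amide group. One neighbour of C7 bears the pyrimidine ring, and the other bears the ether oxygen. That oxygen carries an allyl group: a methylene, then C5, then the terminal C1, with a double bond between C5 and C1. The amide group stands on the ring carbon next to the oxygen-bearing one. One bond has to form, C1-C7, and C1-C5 falls to a single bond. Joining C1 to C7 closes a ring through C5, the methylene, the oxygen and the oxygen-bearing ring carbon. The reaction is a six-membered ring closure by an aryl radical onto an allyl group.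

The forecaster reasoned that aryl radicals are very reactive and that turning a pi bond into a sigma bond with an aryl carbon is strongly exothermic. It expected the tether to add some cost, since the short chain would have to twist for the radical orbital to reach C1. The forecaster argued that the allyl group must give up the arrangement an aryl ether prefers. The forecaster expected C1-C7 to stay long at the transition state and the tether to compress it slightly.

The computation shows C1-C7 measuring 2.33 Å in the transition state, with C1-C5 measuring 1.34 Å at the saddle point. The guess of 2.27 Å for C1-C7 came out 0.06 Å too short. For comparison, the alkene of the reactant shows a C1-C5 separation of 1.32 Å at the path's reactant end. The ring of the product shows C1-C7 at 1.51 Å at the product end of the path, with C1-C5 at 1.49 Å at the path's product end.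

Now for the height of the step. A neural network potential named OrbMol v2 provided both energies and geometries. The measure is gas-phase electronic energy, from the starting minimum. For this ring closure the calculation yields a barrier that comes to 7.8 kcal/mol. The blind guess of 7.5 kcal/mol for the barrier lay 0.3 kcal/mol too low. Over the whole step there is a reaction energy that comes to -36.1 kcal/mol between the minima at either end. The barrier comes from one initial conformer. The potential was trained to match ωB97M-V in def2-TZVPD.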